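Frontier orbital energies open this case, and they belong to two molecules: partner A is `[O-:4][N+:3]#[C:9]c1cccs1`, which bears N3, O4 and C9, and partner B is `COC[C:2](C)=[S:6]`, which bears C2 and S6. For partner A the calculation places the HOMO of partner A at -6.3 eV at B3LYP-D3(BJ)/def2-SVP and the LUMO of partner A at -1.7 eV at B3LYP-D3(BJ)/def2-SVP. Partner B has the HOMO of partner B at -5.9 eV at B3LYP-D3(BJ)/def2-SVP and the LUMO of partner B at -2.1 eV at B3LYP-D3(BJ)/def2-SVP. Which pairing of an occupied orbital with an empty one, taken across the two partners, lies closer? The gap from the HOMO of partner A to the LUMO of partner B at B3LYP-D3(BJ)/def2-SVP, 4.2 eV, and the gap from the HOMO of partner B to the LUMO of partner A at B3LYP-D3(BJ)/def2-SVP, 4.2 eV, are about the same.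

The step itself is drawn as `c1csc([C:9]#[N+:3][O-:4])c1.COC[C:2](C)=[S:6]>>COC[C@:2]1(C)[O:4][N:3]=[C:9](c2cccs2)[S:6]1`. The step drawn here, read from left to right, is a 1,3-dipolar cycloaddition of a nitrile oxide to a thiocarbonyl group.

The drawing can be read atom by atom. In partner A, C9 carries a thiophene ring and is triply bonded to N3, which bears a positive formal charge; N3 is bonded to O4, which bears a negative one. In partner B, C2 is doubly bonded to S6 and carries a methyl group and a methoxymethyl group. The product holds a five-membered ring of one oxygen, one nitrogen, one sulfur and two carbons. Two bonds form, C9-S6 and O4-C2. S6-C2 drops to a single bond, and C9-N3 is drawn triple on the left and double on the right. Several questions are open from the structures alone. How long are the two new bonds at the saddle point? Has one of them outrun the other? Does the path pass through any intermediate? How high is the climb?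

Bond orders are Wiberg bond orders in the IAO basis and charges are IAO charges, at B3LYP-D3(BJ)/def2-SVP. The optimised saddle point has lengths of 2.48 Å for C9-S6 and 2.28 Å for O4-C2 at the transition state. The ring closes with a C9-S6 distance of 1.78 Å at the product end of the path and an O4-C2 distance of 1.44 Å. What do the bond orders say of the two contacts? The bond order of C9-S6 at the transition state, 0.26, and that of O4-C2, 0.22, are about the same. In terms of progress, C9-S6 stands at 25% of its change in bond order at the transition state, and O4-C2 stands at 24% of its change in bond order. At the transition state, C9-S6 and O4-C2 are about equally far along. And the bonds inside each partner? At this point the structure shows a bond order of 2.10 for C9-N3 at the transition state, a bond order of 1.58 for S6-C2 and a bond order of 1.39 for O4-N3.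

What happens to the charges at O4 and S6, one atom from each partner? The path starts with O4 with a charge of -0.37 e at the reactant end of the path, and the saddle point carries O4 with a charge of -0.31 e at the transition state. Likewise, the path starts with S6 with a charge of -0.10 e at the reactant end of the path, and the saddle point carries S6 with a charge of -0.11 e at the transition state.

Where does this structure lie between the complex and the product? The saddle point is early, and the path runs in one stage.

Now the energies. Here the level is ωB97M-V/def2-TZVP//B3LYP-D3(BJ)/def2-SVP in the gas phase, energies are told in electronic energy and a barrier is measured from the complex of the two partners, save where something else is named. The climb to the saddle point comes out as a barrier that comes to 10.1 kcal/mol in electronic energy above the complex of the two partners at ωB97M-V/def2-TZVP//B3LYP-D3(BJ)/def2-SVP in the gas phase. Where does the step end? The calculation closes it with a reaction energy of -41.8 kcal/mol in electronic energy between the minima at the two ends of the path at ωB97M-V/def2-TZVP//B3LYP-D3(BJ)/def2-SVP in the gas phase.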